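I start with the drawing: `C[N+:2](=[CH2:7])[N-:4]C(=O)C(F)(F)F.C[C:6]#[C:5]C(F)F>>C[N:2]1[CH2:7][C:5](C(F)F)=[C:6](C)[N:4]1C(=O)C(F)(F)F`. I read the left side atom by atom. N2 carries a methyl group and the formal plus charge. C7 is a methylene end, double-bonded to N2. N4 sits next to N2, carries the formal minus charge and bears the trifluoroacetyl group. In the alkyne, C6 bears a methyl group and C5 bears a difluoromethyl group.

Now the right side. Two bonds form: C7-C5 and N4-C6. C7-N2 drops to a single bond. C5-C6 is drawn triple on the left and double on the right. The new ring holds five atoms: N2, C7, C5, C6 and N4.

As drawn, from left to right, this step is a 1,3-dipolar cycloaddition of an azomethine imine to an alkyne.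

I have two questions for each level. How high is the barrier? What separates the two ends of the path? I also want to know how far each barrier differs from the one at the level of the geometries.

The level is B3LYP-D3(BJ)/def2-SVP in the gas phase, the energies are given in electronic energy and a barrier is counted from the complex of the two partners, unless something else is named. The saddle point and the minima on both sides were optimised at B3LYP-D3(BJ)/def2-SVP. Every other level I use is a single point on those geometries.

I begin with the geometries' own level. The step has a barrier that comes to 8.1 kcal/mol in electronic energy above the complex of the two partners at B3LYP-D3(BJ)/def2-SVP in the gas phase. Its two ends are separated by a reaction energy of -61.3 kcal/mol in electronic energy between the minima at the two ends of the path at B3LYP-D3(BJ)/def2-SVP in the gas phase.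

I keep the structures and take the next level, M06-2X/6-31G(d). The same saddle point now has a barrier that comes to 10.0 kcal/mol in electronic energy above the complex of the two partners at M06-2X/6-31G(d)//B3LYP-D3(BJ)/def2-SVP in the gas phase. The two ends of the step are separated by a reaction energy of -65.0 kcal/mol in electronic energy between the minima at the two ends of the path at M06-2X/6-31G(d)//B3LYP-D3(BJ)/def2-SVP in the gas phase. I write down the shift: from B3LYP-D3(BJ)/def2-SVP to M06-2X/6-31G(d)//B3LYP-D3(BJ)/def2-SVP the barrier, counted from the complex of the two partners, rises by 1.9 kcal/mol; both barriers are in electronic energy in the gas phase.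

One level remains, M06-2X/6-311+G(d,p), and I ask it the same two questions. Here the step has a barrier that comes to 10.9 kcal/mol in electronic energy above the complex of the two partners at M06-2X/6-311+G(d,p)//B3LYP-D3(BJ)/def2-SVP in the gas phase. Its ends are separated by a reaction energy of -60.8 kcal/mol in electronic energy between the minima at the two ends of the path at M06-2X/6-311+G(d,p)//B3LYP-D3(BJ)/def2-SVP in the gas phase. I close with the shift for this saddle point: from B3LYP-D3(BJ)/def2-SVP to M06-2X/6-311+G(d,p)//B3LYP-D3(BJ)/def2-SVP the barrier, counted from the complex of the two partners, rises by 2.8 kcal/mol; both barriers are in electronic energy in the gas phase.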